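What a forecaster has before it in this case is a pair of drawn structures and a list of the bonds that change; what it lacks is every computed energy, length and bond order. The reactant is `[H]/N=[C:7]([C:3](C)=N)/[C:8](O)=[CH:1]/O` and the product is `[H]/N=[C:3](/C)[CH:1](O)[C:8](O)=[C:7]=N`. Read off the drawings, the carbon C3 bears a methyl group and an imine nitrogen. In the reactant it is attached to C7, which carries an imine nitrogen of its own and is joined to C8. C8 bears a hydroxyl group and is doubly bonded to C1, which bears the other hydroxyl group and a hydrogen. In the product C3 sits on C1. The bond C3-C1 forms and the bond C7-C3 breaks. Along the three-carbon frame, C8-C1 drops to a single bond and C8-C7 rises to a double bond, which leaves C7 doubly bonded on both sides, to C8 and to its nitrogen.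

The forecaster reasoned that the migrating carbon would have to pass over C8 while partly bonded to both ends of the frame. It reasoned that a one-step shift of this kind would offer a carbon substituent no comfortable orbital pathway, and that the imine unit on C3 could help only by mixing into the bridging orbital. The barrier was accordingly expected to be high. The forecaster argued that the product should lie above the reactant in energy, since C7 would become the central carbon of a cumulated unit and C1 would give up its place in the conjugated enol. From this the forecaster inferred that the saddle point should look like the product. The new bond was expected to be already fairly short, and the old bond was expected to be the more stretched of the two.

The geometry comes before the energies. In the optimised saddle point the reacting atoms C3, C7, C8 and C1 make a ring of four atoms, and the path has a single stage. The mode that carries the molecule across it has a single imaginary frequency of 734i cm-1. For the bond being made, the calculation finds C3-C1 at 1.98 Å at the transition state, to be set beside C3-C1 at 1.53 Å at the product end of the path. The blind forecast of 2.00 Å for C3-C1 at the transition state came out 0.02 Å too long, which counts as a hit. The bond being given up starts with C7-C3 at 1.51 Å at the reactant end of the path, and the saddle point has C7-C3 at 1.89 Å at the transition state. On this second distance, the forecast of 2.20 Å for C7-C3 came out 0.31 Å too long.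

How far the bonding itself has changed is a separate question from the distances, and it needs a definition: the charges are IAO charges and the bond orders are of Wiberg's kind, in the IAO basis, at B3LYP-D3(BJ)/def2-SVP. The optimised structure shows a C3-C1 bond order of 0.47 at the transition state and a C7-C3 bond order of 0.50. Along the frame it shows a C8-C7 bond order of 1.39 and a C8-C1 bond order of 1.18. Expressed as progress, on average the two forming and breaking bonds stand at 49% of their change in bond order, and the computed measure of how evenly the changes are spread is a synchronicity of 0.99 at the transition state. As to where the saddle point lies along the path, the blind forecast that the transition state would be late does not hold: this is a central transition state.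

The energies remain, and a convention has to be fixed for them: unless something else is named, an energy here is an electronic energy at ωB97M-V/def2-TZVP on geometries from B3LYP-D3(BJ)/def2-SVP in the gas phase, and a barrier is counted from the minimum at the reactant end of the path. Between the two ends, the computation yields a reaction energy of 16.0 kcal/mol in electronic energy between the minima at the two ends of the path at ωB97M-V/def2-TZVP//B3LYP-D3(BJ)/def2-SVP in the gas phase. The height of the saddle point was evaluated with three functionals on one set of geometries. The level used for the geometries returns a barrier of 72.9 kcal/mol in electronic energy above the minimum at the reactant end of the path at B3LYP-D3(BJ)/def2-SVP in the gas phase. A second functional gives a barrier of 78.1 kcal/mol in electronic energy above the minimum at the reactant end of the path at M06-2X/def2-TZVP//B3LYP-D3(BJ)/def2-SVP in the gas phase. The third functional puts the saddle point at a barrier of 77.5 kcal/mol in electronic energy above the minimum at the reactant end of the path at ωB97M-V/def2-TZVP//B3LYP-D3(BJ)/def2-SVP in the gas phase. The blind forecast of 42.0 kcal/mol for the barrier in electronic energy above the minimum at the reactant end of the path at ωB97M-V/def2-TZVP//B3LYP-D3(BJ)/def2-SVP in the gas phase came out 35.5 kcal/mol too low.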